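Both paths start from one kind of ring, and both take it apart by cutting two of its bonds. The structure is `C[C:6]1(C)[C:9](=O)[O:2][C@@H:4]1c1ccccc1Cl`, a four-membered ring with a carbonyl group in it. Going round, C6 carries two methyl groups, C9 is the carbonyl carbon, O2 is the ring oxygen, and C4 carries a hydrogen and the chlorophenyl group. The chlorophenyl group stays on C4 on both paths, and the two methyl groups stay on C6. Each path yields two molecules, and on each the two bonds that break lie opposite each other across the ring.

The paths differ in which opposite pair goes. The loss of carbon dioxide path runs `C[C:6]1(C)[C:9](=O)[O:2][C@@H:4]1c1ccccc1Cl>>C[C:6](C)=[CH:4]c1ccccc1Cl.O=[C:9]=[O:2]`. Here C6-C9 breaks and C4-O2 breaks; C6-C4 rises to a double bond and O2-C9 rises to a double bond. The loss of a ketene path runs `C[C:6]1(C)[C:9](=O)[O:2][C@H:4]1c1ccccc1Cl>>C[C:6](C)=[C:9]=O.Clc1ccccc1[CH:4]=[O:2]`. Here C6-C4 breaks and O2-C9 breaks; C6-C9 rises to a double bond and C4-O2 rises to a double bond. Each ring bond that one path cuts is a ring bond that the other path keeps and turns into a double bond. The reactants drawn for the two paths are mirror images, but either enantiomer can take either path.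

The drawing settles which bonds must change. It says nothing on how far each has come at the saddle point, and nothing on energy. So three things have to be asked. How far along is each transition state? How high is each barrier? And what sets the two saddle points apart in their charges?

A word on terms comes first: by bond order is meant the Wiberg bond order in the IAO basis, by charge the IAO charge, at B3LYP-D3(BJ)/def2-SVP.

Take the loss of carbon dioxide path. What do C6-C9 and C4-O2 look like at its saddle point? The optimised structure has 1.74 Å for C6-C9 and 2.23 Å for C4-O2 at the transition state of the loss of carbon dioxide path. Which of the two has gone further? C4-O2 is further along than C6-C9 at the transition state of the loss of carbon dioxide path. And where does the structure stand along its path? In the calculation, the transition state of the loss of carbon dioxide path is central.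

The same questions go to the loss of a ketene path. Its optimised saddle point has 2.29 Å for C6-C4 and 1.87 Å for O2-C9 at the transition state of the loss of a ketene path. Where does this one stand along its path? Computed, the transition state of the loss of a ketene path is late.

Lengths are geometry, and the next thing to know is energy. How high does each path go? For all that comes now, unless something else is named, an energy here is an electronic energy at ωB97M-V/def2-TZVP on geometries from B3LYP-D3(BJ)/def2-SVP in the gas phase, and a barrier is counted from the reactant at its lowest located minimum. Set side by side, going from the loss of a ketene path to the loss of carbon dioxide path lowers the barrier in electronic energy above the reactant at its lowest located minimum at ωB97M-V/def2-TZVP//B3LYP-D3(BJ)/def2-SVP in the gas phase by 13.3 kcal/mol, from 59.9 kcal/mol to 46.6 kcal/mol. On these numbers, the loss of carbon dioxide path is favoured over the loss of a ketene path, of the paths computed.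

A sceptic asks next whether the answer hangs on the method. What do the energies at the level of the geometries give? The barrier in electronic energy above the reactant at its lowest located minimum at B3LYP-D3(BJ)/def2-SVP in the gas phase on the loss of carbon dioxide path, 40.3 kcal/mol, is lower than that on the loss of a ketene path, 53.4 kcal/mol. And what lies at the far end of each path, once the products have separated? The reaction energy in electronic energy between the separate, relaxed molecules of the two sides at ωB97M-V/def2-TZVP//B3LYP-D3(BJ)/def2-SVP in the gas phase on the loss of a ketene path, 37.7 kcal/mol, is higher than that on the loss of carbon dioxide path, -7.3 kcal/mol.

That leaves the charges, taken atom by atom round the ring. Begin with the atom that bears the chlorophenyl group: the charge on C4 at the transition state of the loss of carbon dioxide path, 0.09 e, is more negative than that at the transition state of the loss of a ketene path, 0.21 e. Next comes the ring oxygen: the charge on O2 at the transition state of the loss of a ketene path, -0.47 e, is more positive than that at the transition state of the loss of carbon dioxide path, -0.53 e. Then the atom with the two methyl groups: the charge on C6 at the transition state of the loss of a ketene path, -0.09 e, is more negative than that at the transition state of the loss of carbon dioxide path, -0.06 e. The carbonyl carbon remains: the charge on C9 at the transition state of the loss of a ketene path, 0.44 e, is more negative than that at the transition state of the loss of carbon dioxide path, 0.55 e.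

Does the charge on C9 at the transition state go along with the barrier here?

In this pair the lower barrier in electronic energy above the reactant at its lowest located minimum at ωB97M-V/def2-TZVP//B3LYP-D3(BJ)/def2-SVP in the gas phase goes with the more positive charge on C9 at the transition state.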